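Two molecules stand in front of me: `c1coc([CH2:5][OH:7])n1.C[C:9](C(F)(F)F)=[O:2]>>c1coc([CH:5]=[O:7])n1.C[C@H:9](C(F)(F)F)[OH:2]`. The forecaster reasoned that this exchange should be costly. It thought that no metal or base would polarize the hydroxyl, and that the organic framework alone would have to carry the whole redox change.

I read the drawing next. As drawn, from left to right, this step is an uncatalysed transfer of two hydrogens from an alcohol to a carbonyl group. Partner A is `[OH:7][CH2:5]c1ncco1`, which bears H7, C5, H5 and O7, and partner B is `C[C:9](=[O:2])C(F)(F)F`, which bears O2 and C9. C5 carries H5 and O7, and O7 carries H7. C5 is attached to the oxazole ring. C9 carries a methyl group and a trifluoromethyl group, and it is double-bonded to O2. H5 must move from C5 to C9. H7 must move from O7 to O2. C5-O7 rises to a double bond, and C9-O2 drops to a single bond. I commit to that reading.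

Back to the forecaster's line of thought. The trifluoromethyl group should make C9 a willing acceptor of H5. The oxazole ring should ease the departure of H5 and the loss of H7. The forecaster concluded that these two effects would shave a good deal off a barrier that would otherwise be very high. It judged that the exchange would run downhill, so the transition state should not be late. H5 should sit roughly midway between C5 and C9, with H5-C9 clearly stretched. The forecaster argued that the transfer of H7 between two oxygens would be cheaper and would trail slightly, so O7-H7 should be only moderately stretched. The saddle point should then be central overall.

I turn to the calculation. Barriers are counted from the complex of the two partners; unless something else is named they are given in electronic energy, in the gas phase, at ωB97M-V/def2-TZVP//B3LYP-D3(BJ)/def2-SVP. The balance of the step comes next, and it is a reaction energy in electronic energy between the minima at the two ends of the path at ωB97M-V/def2-TZVP//B3LYP-D3(BJ)/def2-SVP in the gas phase that comes to -0.1 kcal/mol. Now the height. One count gives a barrier of 19.6 kcal/mol in electronic energy above the separated molecules at B3LYP-D3(BJ)/def2-SVP in the gas phase. The climb from the complex comes out as a barrier of 39.2 kcal/mol in electronic energy above the complex of the two partners at ωB97M-V/def2-TZVP//B3LYP-D3(BJ)/def2-SVP in the gas phase. The blind forecast of 31.0 kcal/mol for the barrier in electronic energy above the complex of the two partners at ωB97M-V/def2-TZVP//B3LYP-D3(BJ)/def2-SVP in the gas phase came out 8.2 kcal/mol too low.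

The saddle point itself has a single imaginary frequency of 1434i cm-1. What does it cost to reach that shape? The electronic distortion energy of partner A at B3LYP-D3(BJ)/def2-SVP in the gas phase, 45.1 kcal/mol, is larger than that of partner B, 15.8 kcal/mol. Against that stands an electronic interaction energy of -41.2 kcal/mol between the two distorted partners at the transition state at B3LYP-D3(BJ)/def2-SVP in the gas phase.

The frontier orbitals are my next stop. Partner A has the HOMO of partner A at -7.0 eV at B3LYP-D3(BJ)/def2-SVP, and partner B has the LUMO of partner B at -1.7 eV at B3LYP-D3(BJ)/def2-SVP. The gap from the HOMO of partner A to the LUMO of partner B at B3LYP-D3(BJ)/def2-SVP, 5.3 eV, is smaller than the gap from the HOMO of partner B to the LUMO of partner A at B3LYP-D3(BJ)/def2-SVP, 7.5 eV.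

I need one definition at this point. By bond order is meant the Wiberg bond order in the IAO basis, by charge the IAO charge, at B3LYP-D3(BJ)/def2-SVP. Which way does charge run? Partner A has given up 0.24 e of charge at the transition state, and partner B has taken up 0.24 e of charge at the transition state.

Now H5-C9. The optimised structure has H5-C9 measuring 1.10 Å at the product end of the path and H5-C9 measuring 1.34 Å at the transition state. The forecast of 1.40 Å for H5-C9 came out 0.06 Å too long, which counts as a hit.

On to O7-H7. Here I read O7-H7 measuring 0.98 Å at the reactant end of the path and O7-H7 measuring 1.15 Å at the transition state. The forecast of 1.18 Å for O7-H7 came out 0.03 Å too long, which counts as a hit.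

The two remaining bonds have H5-C5 measuring 1.36 Å and H7-O2 measuring 1.24 Å.

Last comes the look of the saddle point. Along the path the bonds change in one stage. H5-C5 and H5-C9 are about equally far along at the transition state, and at the transition state, H7-O2 and O7-H7 are about equally far along. The four forming and breaking bonds have made 47% of their change in bond order on average at the transition state. The blind forecast that the transition state would be central holds: the saddle point is central.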